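`O=c1o[cH:5][c:4](C(F)(F)F)[cH:9][cH:3]1.c1coc([C:6]#[CH:8])c1`

Look at the bonds you have to make and break. Two bonds form, C3-C8 and C5-C6, and none breaks outright. C4-C5 drops to a single bond, and so does C3-C9; C9-C4 rises to a double bond, and C8-C6 goes from a triple to a double bond. Where are those atoms? In `O=c1[cH:3][cH:9][c:4](C(F)(F)F)[cH:5]o1`, a six-membered ring, C4 carries the trifluoromethyl group, C5 is the ring carbon bonded to the ring oxygen, and C3 is the ring carbon bonded to the carbonyl carbon. In `[CH:8]#[C:6]c1ccco1`, C6 carries the furan ring and C8 carries the hydrogen. You can read the outcome off `O=C1O[C@@H:5]2[C:6](c3ccco3)=[CH:8][C@H:3]1[CH:9]=[C:4]2C(F)(F)F`: C3, C9, C4, C5, C6 and C8 now make a six-membered ring, and the carbonyl carbon and the ring oxygen bridge C3 and C5. As drawn, from left to right, this step is a Diels-Alder reaction of a 2-pyrone with an alkyne.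

Now, how was the calculation set up? The saddle point and the minima on both sides were optimised at B3LYP-D3(BJ)/def2-SVP, and every other level is a single point on those geometries. What does each of those levels do to the barrier? How high is the barrier at each of them? And what of the reaction energy? Energies are given in electronic energy at B3LYP-D3(BJ)/def2-SVP in the gas phase, unless something else is named, and a barrier is counted from the separated molecules.

Take the other levels in pairs, as their names fall. Begin with the pair that shares a name and differs in basis set: in electronic energy in the gas phase, the change from B3LYP-D3(BJ)/def2-SVP to M06-2X/6-31G(d)//B3LYP-D3(BJ)/def2-SVP raises the barrier, counted from the separated molecules, by 1.9 kcal/mol. Its partner comes next: in electronic energy in the gas phase, the change from B3LYP-D3(BJ)/def2-SVP to M06-2X/6-311+G(d,p)//B3LYP-D3(BJ)/def2-SVP raises the barrier, counted from the separated molecules, by 3.3 kcal/mol. Turn to the second pair, and you meet this: in electronic energy in the gas phase, the change from B3LYP-D3(BJ)/def2-SVP to ωB97X-D/def2-SVP//B3LYP-D3(BJ)/def2-SVP raises the barrier, counted from the separated molecules, by 3.8 kcal/mol. The last level closes the list: in electronic energy in the gas phase, the change from B3LYP-D3(BJ)/def2-SVP to ωB97M-V/def2-TZVP//B3LYP-D3(BJ)/def2-SVP raises the barrier, counted from the separated molecules, by 5.0 kcal/mol.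

So what are the barriers themselves? Your computed starting value is a 15.9 kcal/mol barrier in electronic energy above the separated molecules at B3LYP-D3(BJ)/def2-SVP in the gas phase. Keep the same order of levels. Next comes a 17.8 kcal/mol barrier in electronic energy above the separated molecules at M06-2X/6-31G(d)//B3LYP-D3(BJ)/def2-SVP in the gas phase. Its partner in name gives a 19.2 kcal/mol barrier in electronic energy above the separated molecules at M06-2X/6-311+G(d,p)//B3LYP-D3(BJ)/def2-SVP in the gas phase. In the second pair you have a 19.8 kcal/mol barrier in electronic energy above the separated molecules at ωB97X-D/def2-SVP//B3LYP-D3(BJ)/def2-SVP in the gas phase. The list closes with a 20.9 kcal/mol barrier in electronic energy above the separated molecules at ωB97M-V/def2-TZVP//B3LYP-D3(BJ)/def2-SVP in the gas phase.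

And the other end of the step, the product set against the two reactants? Here your computed starting value is a reaction energy in electronic energy between the separate, relaxed molecules of the two sides at B3LYP-D3(BJ)/def2-SVP in the gas phase that comes to -41.1 kcal/mol. Then comes a reaction energy in electronic energy between the separate, relaxed molecules of the two sides at M06-2X/6-31G(d)//B3LYP-D3(BJ)/def2-SVP in the gas phase that comes to -44.0 kcal/mol. Its partner in name gives a reaction energy in electronic energy between the separate, relaxed molecules of the two sides at M06-2X/6-311+G(d,p)//B3LYP-D3(BJ)/def2-SVP in the gas phase that comes to -40.6 kcal/mol. In the second pair you find a reaction energy in electronic energy between the separate, relaxed molecules of the two sides at ωB97X-D/def2-SVP//B3LYP-D3(BJ)/def2-SVP in the gas phase that comes to -47.3 kcal/mol. The list closes with a reaction energy in electronic energy between the separate, relaxed molecules of the two sides at ωB97M-V/def2-TZVP//B3LYP-D3(BJ)/def2-SVP in the gas phase that comes to -42.4 kcal/mol.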